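Every bond stays in place across this step, and start and end are drawn alike: `[C:1]([N:4]1[CH2:7]C(NC[CH2:6]1)=O)(=[O:5])[c:3]1nc(-c2ccc(cc2)C)c(n[cH:2]1)-c1ccc(cc1)C`. The core is a pyrazine ring. Two neighbouring carbons of that ring each carry a para-methylphenyl group, and those two groups stay well away from the moving part, on the opposite edge of the pyrazine. Another ring carbon, C3, carries the carbonyl carbon C1, and the carbon beside it, C2, holds a lone hydrogen atom. C1 bears O5 and N4, and N4 belongs to a six-membered piperazinone ring. From N4 the ring runs through C6 and a second methylene group to a ring amide nitrogen, whose carbonyl carbon joins C7, and C7 closes back onto N4.

What happens here is a rotation about the bond from carbon to nitrogen of a tertiary amide. The moving bond is C1-N4, with O5 and C3 on its carbon end and C6 and C7 on its nitrogen end. Both geometries and energies rest on OrbMol v2 (a neural network potential).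

The drawing leaves several matters open. Which flank of the ring faces O5 at each end of the step? Which way do the flanks lean on the way over? Does N4 keep its three neighbours in one plane? Does C1-N4 stretch at the top, and do the bonds beside it respond? Does the pyrazine hold its angle to the carbonyl? How tall is the barrier, and do the two ends sit level?

Take the flanks of the ring first. Before the turn C6 stands on the side of O5, and after the turn C7 does. The dihedral angle O5-C1-N4-C6 reads 60° in the transition state, against about 20° before the turn and about 170° after the turn. The torsion angle O5-C1-N4-C7 goes from about 180° before the turn to -63° at the saddle and to about -10° after the turn. At the transition state C6 and C7 straddle the carbonyl plane and lean toward O5.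

Now look at the nitrogen. The sum of the three bond angles at N4 is 358° before the turn, about 330° in the transition structure and 360° after the turn.

Then come the bonds around the carbonyl carbon. C1-N4 comes to 1.43 Å at the saddle point, against 1.36 Å before the turn and 1.36 Å after the turn. C1-O5 is 1.22 Å before the turn, 1.21 Å at the saddle and 1.22 Å after the turn. C1-C3 is 1.50 Å at all three points.

The pyrazine takes part too. C3-C1 turns as well on the way. The twist about C3-C1 (zero when flat) is about 45° before the turn, about 10° at the transition state and about 40° after the turn.

The potential aims to copy ωB97M-V/def2-TZVPD. That leaves the energies of the step.

The zero is the first minimum, with gas-phase electronic energy, unless noted. The turn passes through a saddle point 16.4 kcal/mol above the start in electronic energy and carries a free energy barrier of 15.7 kcal/mol at 298 K (low modes after Grimme). The barrier comes from one starting conformer. The end minus the start comes to 0.4 kcal/mol in electronic energy, and the two count as level. In free energy at 298 K the end lies at -0.2 kcal/mol against the start. Only one of the two paths over the top was followed.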